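Note to self: one saddle point, several levels. Start from the drawing: `N#CC[N:2]=[N+:1]=[N-:5].Fc1cccc([C:3]#[CH:6])c1>>N#CC[n:2]1[n:1][n:5][cH:6][c:3]1-c1cccc(F)c1`.

On the azide, N2 carries the cyanomethyl group, a methylene linked to a cyano group. N1 is the middle nitrogen with the formal plus charge, and N5 is the end nitrogen with the formal minus charge. On the alkyne, C3 carries the aryl ring, which has fluorine meta to the alkyne, and C6 carries only a hydrogen. Two bonds form, N2-C3 and N5-C6. Both substituted atoms, N2 and C3, end up bonded to each other, with the cyanomethyl group and the aryl ring on neighbouring ring atoms of the product. The product holds a ring of five atoms. Walking round it gives N2, N1, N5, C6, C3.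

As drawn, from left to right, this step is a 1,3-dipolar cycloaddition of an azide to an alkyne.

At the saddle point the reacting atoms form a ring of five atoms. The saddle point and the minima on both sides were optimised at B3LYP-D3(BJ)/def2-SVP, and each other level here is a single point on those geometries. How high is this saddle point above the separated molecules? How far does that number differ from level to level on the same structures? And what does the whole step come to across those levels? The level is B3LYP-D3(BJ)/def2-SVP in the gas phase, the energies are given in electronic energy and a barrier is counted from the separated molecules, unless something else is named.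

Shifts come ahead of the barriers in these notes. Going from B3LYP-D3(BJ)/def2-SVP to M06-2X/6-31G(d)//B3LYP-D3(BJ)/def2-SVP, in electronic energy in the gas phase, raises the barrier, counted from the separated molecules, by 4.2 kcal/mol. With the same functional and another basis set, going from B3LYP-D3(BJ)/def2-SVP to M06-2X/def2-TZVP//B3LYP-D3(BJ)/def2-SVP, in electronic energy in the gas phase, raises the barrier, counted from the separated molecules, by 8.9 kcal/mol. For the third level, another functional on that basis set, going from B3LYP-D3(BJ)/def2-SVP to ωB97M-V/def2-TZVP//B3LYP-D3(BJ)/def2-SVP, in electronic energy in the gas phase, raises the barrier, counted from the separated molecules, by 5.9 kcal/mol.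

Now the barriers themselves, in the same order of levels. Level after level on the same structures (the saddle point and the minima on both sides, from B3LYP-D3(BJ)/def2-SVP), the barrier in electronic energy above the separated molecules in the gas phase reads 11.5 kcal/mol at B3LYP-D3(BJ)/def2-SVP, 15.7 kcal/mol at M06-2X/6-31G(d), 20.4 kcal/mol at M06-2X/def2-TZVP and 17.4 kcal/mol at ωB97M-V/def2-TZVP.

Next, the two ends of the step, product against reactants, level by level. The geometry's own level has a reaction energy of -73.8 kcal/mol in electronic energy between the separate, relaxed molecules of the two sides at B3LYP-D3(BJ)/def2-SVP in the gas phase. The next entry in my notes is a reaction energy of -78.6 kcal/mol in electronic energy between the separate, relaxed molecules of the two sides at M06-2X/6-31G(d)//B3LYP-D3(BJ)/def2-SVP in the gas phase. With the other basis set comes a reaction energy of -69.9 kcal/mol in electronic energy between the separate, relaxed molecules of the two sides at M06-2X/def2-TZVP//B3LYP-D3(BJ)/def2-SVP in the gas phase. The third level closes the line with a reaction energy of -73.3 kcal/mol in electronic energy between the separate, relaxed molecules of the two sides at ωB97M-V/def2-TZVP//B3LYP-D3(BJ)/def2-SVP in the gas phase.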